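`C[C@H:8]1[CH:4]=[C:5](c2ccoc2)[CH2:9][C:6](=O)[O:3]1`

A methyl group and a hydrogen sit on C8, the carbon that also holds the ring oxygen O3. A furyl group sits on C5, which is double-bonded to C4 and singly bonded to the methylene carbon C9. C9 is joined to the carbonyl carbon C6, and C6 is joined to O3, so a lactone ring closes. That ring holds six atoms and one carbon-carbon double bond. The two starting structures, `C[C@H:8]1[CH:4]=[C:5](c2ccoc2)[CH2:9][C:6](=O)[O:3]1` for the Z-alkene path and `C[C@@H:8]1[CH:4]=[C:5](c2ccoc2)[CH2:9][C:6](=O)[O:3]1` for the E-alkene path, differ only in the drawn configuration at C8. They are mirror images, and either enantiomer can take either path.

Which bonds change on the way to carbon dioxide? Both paths share one list. C9-C6 breaks and C8-O3 breaks, and C6 leaves with both its oxygens. O3-C6 rises to a double bond. In the four carbons left behind, C9-C5 rises to a double bond, C4-C8 rises to a double bond, and C5-C4 drops to a single bond.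

With the bonds the same, what separates the paths? They go by the name of the new alkene. The Z-alkene path gives the diene `[CH2:9]=[C:5](/[CH:4]=[CH:8]\C)c1ccoc1`, with the methyl on C8 cis to C5 across C4-C8. The E-alkene path gives the diene `[CH2:9]=[C:5](/[CH:4]=[CH:8]/C)c1ccoc1`, with that methyl trans to C5.

What should the methyl do as the ring falls apart? The forecaster pictured the ring as a half-chair with the methyl either pseudoequatorial or pseudoaxial. The forecaster reasoned that C8 would flatten as the C8-O3 bond lengthened. The forecaster reasoned that C8 and C9 would stay tethered through the departing carbon dioxide. On the E-alkene path a pseudoequatorial methyl would swing outward from the ring. On the Z-alkene path a pseudoaxial methyl would have to rotate inward, toward C9 and C5. The forecaster argued that this methyl would press against the hydrogens on C9 and the group on C5. The forecaster judged that the furyl group would not strongly tell the two paths apart. The forecaster expected that the E-alkene path would have the lower barrier. The forecaster guessed a size for that gap from what it thought typical of an inward against an outward substituent.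

Energies are given in electronic energy at ωB97M-V/def2-TZVP//B3LYP-D3(BJ)/def2-SVP in the gas phase, unless something else is named, and a barrier is counted from the reactant at its lowest located minimum. The blind forecast that the E-alkene path would have the lower barrier holds: the barrier in electronic energy above the reactant at its lowest located minimum at ωB97M-V/def2-TZVP//B3LYP-D3(BJ)/def2-SVP in the gas phase on the E-alkene path, 38.1 kcal/mol, is lower than that on the Z-alkene path, 46.9 kcal/mol. As for the size of the gap, the blind forecast of 4.0 kcal/mol for the gap by which the E-alkene path would lie below the other, both barriers taken in electronic energy above the reactant at its lowest located minimum at ωB97M-V/def2-TZVP//B3LYP-D3(BJ)/def2-SVP in the gas phase, came out 4.8 kcal/mol too small.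

How do the two transition states stand against each other in energy? The barrier in electronic energy above the reactant at its lowest located minimum at ωB97M-V/def2-TZVP//B3LYP-D3(BJ)/def2-SVP in the gas phase of the Z-alkene path lies 8.8 kcal/mol above that of the E-alkene path, and the E-alkene path is favoured over the Z-alkene path, of the paths computed.

Where along the path do these two structures lie? By bond order is meant the Wiberg bond order in the IAO basis, by charge the IAO charge, at B3LYP-D3(BJ)/def2-SVP. The transition state is central in both paths.

Which of the two breaking bonds has come further? At each transition state the two bonds to compare are C8-O3 and C9-C6. At the Z-alkene transition state, C9-C6 is less advanced than C8-O3. Turning to the other structure, C8-O3 is further along than C9-C6 at the E-alkene transition state.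

Do the two transition states differ in how far the breaking has gone, or in the charges on the reacting atoms? The two paths are about the same in the mean share of their change in bond order that the two breaking bonds have made, the charge on C9, the charge on C8, the charge on O3, the charge on C6 and the synchronicity, all at the transition state.

What do the two sides look like once the diene and carbon dioxide stand apart? The reaction energy in electronic energy between the separate, relaxed molecules of the two sides at ωB97M-V/def2-TZVP//B3LYP-D3(BJ)/def2-SVP in the gas phase on the E-alkene path, 4.7 kcal/mol, is lower than that on the Z-alkene path, 6.5 kcal/mol.

How do the barriers read at the level that supplied the geometries? The barrier in electronic energy above the reactant at its lowest located minimum at B3LYP-D3(BJ)/def2-SVP in the gas phase on the E-alkene path, 32.7 kcal/mol, is lower than that on the Z-alkene path, 40.6 kcal/mol.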